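Bonds to make in `CO[C:9](=[CH2:2])/[CH:3]=[CH:1]/c1ccccc1.N#C[C:6]#[C:4]C#N>>CO[C:9]1=[CH:3][C@@H:1](c2ccccc2)[C:4](C#N)=[C:6](C#N)[CH2:2]1`: C2-C6 and C1-C4, both new. Nothing is drawn as breaking outright. C2-C9 drops to a single bond, C3-C1 drops to a single bond, C9-C3 rises to a double bond, and C6-C4 goes from triple to double. The methoxy group stays on C9, the phenyl group on C1, and the cyano groups on C4 and C6. The step drawn here, read from left to right, is a Diels-Alder reaction with an alkyne as the dienophile. At the saddle point the reacting atoms form a ring of six atoms.

The saddle point and the minima on both sides were optimised at B3LYP-D3(BJ)/def2-SVP in gas phase, and every other level is a single point on those geometries. Open questions for my notes: how far does the barrier differ from level to level, and how far does the reaction energy? One convention before any number: what follows is electronic energy at B3LYP-D3(BJ)/def2-SVP in the gas phase, with each barrier counted from the separated molecules, wherever nothing else is named.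

Shifts next, one level at a time, opening with the two levels whose names begin like the geometry's own. In electronic energy in the gas phase, the change from B3LYP-D3(BJ)/def2-SVP to B3LYP/6-31G(d)//B3LYP-D3(BJ)/def2-SVP raises the barrier, counted from the separated molecules, by 8.5 kcal/mol. Next in that family, in electronic energy in the gas phase, the change from B3LYP-D3(BJ)/def2-SVP to B3LYP-D3(BJ)/def2-TZVP//B3LYP-D3(BJ)/def2-SVP raises the barrier, counted from the separated molecules, by 2.4 kcal/mol. Now a new name on the basis set of the geometry's level, where in electronic energy in the gas phase, the change from B3LYP-D3(BJ)/def2-SVP to PBE0-D3(BJ)/def2-SVP//B3LYP-D3(BJ)/def2-SVP lowers the barrier, counted from the separated molecules, by 1.5 kcal/mol. With that basis set kept, in electronic energy in the gas phase, the change from B3LYP-D3(BJ)/def2-SVP to ωB97X-D/def2-SVP//B3LYP-D3(BJ)/def2-SVP raises the barrier, counted from the separated molecules, by 4.3 kcal/mol. For the remaining level, in electronic energy in the gas phase, the change from B3LYP-D3(BJ)/def2-SVP to M06-2X/6-311+G(d,p)//B3LYP-D3(BJ)/def2-SVP raises the barrier, counted from the separated molecules, by 6.1 kcal/mol.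

Now the barriers themselves, in the same order. The row opens with a barrier of 6.5 kcal/mol above the separated molecules, in electronic energy at B3LYP-D3(BJ)/def2-SVP in the gas phase. Its next entry is a barrier of 15.0 kcal/mol above the separated molecules, in electronic energy at B3LYP/6-31G(d)//B3LYP-D3(BJ)/def2-SVP in the gas phase. Then comes a barrier of 8.9 kcal/mol above the separated molecules, in electronic energy at B3LYP-D3(BJ)/def2-TZVP//B3LYP-D3(BJ)/def2-SVP in the gas phase. The new name brings a barrier of 5.0 kcal/mol above the separated molecules, in electronic energy at PBE0-D3(BJ)/def2-SVP//B3LYP-D3(BJ)/def2-SVP in the gas phase. After that stands a barrier of 10.8 kcal/mol above the separated molecules, in electronic energy at ωB97X-D/def2-SVP//B3LYP-D3(BJ)/def2-SVP in the gas phase. The row ends with a barrier of 12.6 kcal/mol above the separated molecules, in electronic energy at M06-2X/6-311+G(d,p)//B3LYP-D3(BJ)/def2-SVP in the gas phase.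

The second question, taken through the levels in that order again, starts from a reaction energy of -62.5 kcal/mol between the separate, relaxed molecules of the two sides, in electronic energy at B3LYP-D3(BJ)/def2-SVP in the gas phase. Its next entry is a reaction energy of -52.8 kcal/mol between the separate, relaxed molecules of the two sides, in electronic energy at B3LYP/6-31G(d)//B3LYP-D3(BJ)/def2-SVP in the gas phase. Then comes a reaction energy of -57.5 kcal/mol between the separate, relaxed molecules of the two sides, in electronic energy at B3LYP-D3(BJ)/def2-TZVP//B3LYP-D3(BJ)/def2-SVP in the gas phase. The new name brings a reaction energy of -73.4 kcal/mol between the separate, relaxed molecules of the two sides, in electronic energy at PBE0-D3(BJ)/def2-SVP//B3LYP-D3(BJ)/def2-SVP in the gas phase. After that stands a reaction energy of -72.5 kcal/mol between the separate, relaxed molecules of the two sides, in electronic energy at ωB97X-D/def2-SVP//B3LYP-D3(BJ)/def2-SVP in the gas phase. The row ends with a reaction energy of -65.6 kcal/mol between the separate, relaxed molecules of the two sides, in electronic energy at M06-2X/6-311+G(d,p)//B3LYP-D3(BJ)/def2-SVP in the gas phase.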